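In `COC(=O)[c:11]1[n:4][n:8][cH:10][n:6][n:7]1.c1csc([C:3]#[CH:1])c1>>COC(=O)[C@:11]12[N:4]=[N:8][C@H:10]([N:6]=[N:7]1)[CH:1]=[C:3]2c1cccs1`, a methyl ester group sits on C11, a hydrogen on C10, a thiophene ring on C3 and a hydrogen on C1. The step drawn here, read from left to right, is a Diels-Alder reaction of an azine with an alkyne. The azine is a tetrazine, a six-membered ring of four nitrogen atoms and two carbon atoms. C11 has N4 and N7 as its ring neighbours, C10 has N8 and N6, and the nitrogens are paired as N4-N8 and N7-N6. The ester group is bound to the ring through its carbonyl carbon. The alkyne is terminal, with C3-C1 as its triple bond, and the thiophene ring is attached through the carbon next to its sulfur atom. The product is a single bicyclic molecule. Two bonds are new on that side: C11-C3 and C10-C1. C11 and C10 are the two bridgeheads, joined by three bridges of two atoms each: N4-N8, N7-N6 and C3-C1. No pair of atoms bonded in the reactants is unbonded in the product; the old bonds that change do so in their drawn order. C3-C1 is a double bond on the product side. N4-N8 and N7-N6 each rise to a double bond. C11-N4, C11-N7, N8-C10 and N6-C10 each drop to a single bond. On the product side, C11 has four bonded neighbours: the ester carbon, N4, N7 and C3. C10 has the hydrogen, N8, N6 and C1. The comparison is of electronic energies in the gas phase; one set of geometries, optimised at B3LYP-D3(BJ)/def2-SVP, serves both levels; by reaction energy is meant the difference between the separate, relaxed molecules of the two sides. This step's reaction energy is -42.2 kcal/mol at B3LYP-D3(BJ)/def2-SVP and -37.0 kcal/mol at B3LYP-D3(BJ)/def2-TZVP; that is a shift of +5.2 kcal/mol. In this class, with 182 steps counted, shifts run from +4.1 kcal/mol to +6.1 kcal/mol in eight cases of ten, with a median of +5.2 kcal/mol; this step, one of those counted, lies inside that span. As to a further step of the class, the estimate of the reaction energy at B3LYP-D3(BJ)/def2-TZVP is the value at B3LYP-D3(BJ)/def2-SVP plus 5.2 kcal/mol, allowing 1.1 kcal/mol (how far that span reaches from its median); the margin tells how well the one level can stand in for the other in this class, not how accurate either is. On this step -42.2 kcal/mol plus 5.2 kcal/mol gives -37.0 kcal/mol, which is the value computed at B3LYP-D3(BJ)/def2-TZVP to the tenth; the rule aside, 5.2 kcal/mol separates the value at B3LYP-D3(BJ)/def2-SVP from the value at B3LYP-D3(BJ)/def2-TZVP.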